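`[Rh+2:6]<-1<-2<-3<-4([O:4]C(C)=[O:5])(<-[cH]5[cH-]4[cH]1[cH]3[cH]25)<-[n:1]1c(O)c(O)c(C(O)=O)nc1-c1ccc(c(Cl)[cH:3]1)C`

My organic partner is a chlorinated, methylated aryl ring joined to a pyrimidine ring, and it sits on Rh6 through N1. The step reads: `[Rh+2:6]<-1<-2<-3<-4([O:4]C(C)=[O:5])(<-[cH]5[cH-]4[cH]1[cH]3[cH]25)<-[n:1]1c(O)c(O)c(C(O)=O)nc1-c1ccc(c(Cl)[cH:3]1)C>>[Rh+2:6]<-1<-2<-3<-4<-5([c:3]6c(c(C)ccc6-c6[n:1]1c(c(c(C(=O)O)n6)O)O)Cl)(<-[cH]1[cH]2[cH]5[cH]3[cH-]14)<-[O:4]=C(C)[OH:5]`

The step is a carbon-hydrogen cleavage at rhodium in which a bound carboxylate takes the hydrogen. In the starting complex Rh6 holds cyclopentadienyl and acetate. OrbMol v2 (a neural network potential) supplied energies and coordinates. Acetate sits on the metal through O4, and O5 hangs free. C3 lies between the chlorine-bearing carbon and the carbon that carries the pyrimidine. At the start C3 is within reach of Rh6, a contact that is not drawn. As drawn, Rh6-C3 and H3-O5 form, and C3-H3 breaks. The whole is a singly charged cation, treated without a counterion.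

The forecaster worked from the kind of step, the drawing and a short note on the start, with no number. It reasoned that a cationic rhodium under an unsubstituted cyclopentadienyl ring was electrophilic and uncrowded, and that most of the cost of bringing the arene in was already paid, which left a modest barrier. The chlorine beside C3 seemed to help by making H3 more acidic and strengthening the new bond from Rh6 to C3, while its bulk was taken to twist the biaryl (mistakenly, as the chlorine is meta to the bond joining the rings) and to strain the five-membered metallacycle a little. The hydroxyl next to N1 might hydrogen-bond to acetate, stabilising the start and adding slightly to the barrier. A strong rhodium-aryl bond was set against trading a good carboxylate ligand for a neutral acid, which pointed to a step slightly uphill. The saddle point looked fairly synchronous to the forecaster, with the proton about midway across and the bond from Rh6 to C3 nearly formed.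

Now I turn to the calculation. Opening the carboxylate chelate comes before this step and is not in the barrier. OrbMol v2 imitates ωB97M-V/def2-TZVPD; a small network taught at this level on like steps corrected the electronic energies. Zero-point energy is not part of the electronic energies, while a hydrogen moves in this step. Barriers start from the first minimum, as gas-phase electronic energy. I find a 3.5 kcal/mol barrier. The barrier rests on one starting conformer. For the barrier the guess was 11.0 kcal/mol, 7.5 kcal/mol too high. The end lies 17.7 kcal/mol below the start. The guess for the end minus the start, 2.0 kcal/mol, ended up 19.7 kcal/mol too high. I also note 21.2 kcal/mol for the reverse step.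

Next I read the bonds. C3-H3 is 1.09 Å in the starting form and 1.24 Å at the top of the barrier. For C3-H3 in the transition structure the forecast stood at 1.33 Å, 0.09 Å too long. Rh6-C3 comes to 2.23 Å at the top of the barrier, against 2.46 Å in the starting form and 2.04 Å in the final form. For Rh6-C3 in the transition structure the forecast was 2.19 Å, 0.04 Å too short. H3-O5 moves from 1.44 Å at the top of the barrier to 0.98 Å in the final form. At the top of the barrier the angle C3-H3-O5 comes to 165°. In the starting form Rh6-O4 is 2.02 Å, at the top of the barrier 2.06 Å, in the final form 2.14 Å. The angle N1-Rh6-C3 passes from 77° at the top of the barrier to 79° in the final form. Just this one step of the cycle was calculated.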